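Given `CC[CH2:7]O[C:2](N)=[O:4]>>CC[C@H:7]1O[C@@:2]1(N)[OH:4]`, where C7-C2 and O4-H7 form, C7-H7 breaks and C2-O4 drops to a single bond, what kind of step is this, and how far is its barrier corrected?

The steps of one class all share one pattern of changing bonds between the same elements; in this step a carbon-carbon bond forms, a hydrogen-oxygen bond forms, a carbon-hydrogen bond breaks and a carbon-oxygen double bond becomes a single bond; the members are steps that start from one molecule, taken from two public data sets and computed anew. The sorting looks at the changing bonds and at which of them share an atom, at nothing beyond in the molecule; the members hold up to 10 non-hydrogen atoms.

The reactant is propyl carbamate, an open chain with no ring in it. C7 is the methylene carbon of the propyl group, the one bonded to the ester oxygen. It carries an ethyl group and two hydrogens, of which H7 is one. C2 is the carbonyl carbon on the other side of that oxygen. It bears the ester oxygen, an amino group and O4, which is joined to it by the double bond. C7 and C2 have no bond between them in this molecule, and H7 stands on the carbon, with O4 bearing no hydrogen. At the saddle point, the reacting atoms C7, H7, O4 and C2 form a ring of four atoms.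

The product, `CC[C@H:7]1O[C@@:2]1(N)[OH:4]`, holds a new ring of three atoms: C7, C2 and the former ester oxygen. C2 now bears the amino group and a hydroxy group made of O4 and the former H7, and C7 bears the ethyl group and one hydrogen.

The two barriers told here count from the minimum at the reactant end of the path; in this class one molecule passes through the saddle point; all at B3LYP-D3(BJ)/def2-SVP in the gas phase, the geometries and harmonic frequencies too. No vibration is ever at rest; what all of them keep at absolute zero is the zero-point energy, and its change enters the barrier. This step's barrier goes from 85.0 kcal/mol in electronic energy to 82.7 kcal/mol with zero-point energy: by -2.3 kcal/mol. 96 steps of the class are counted: their median correction is -3.5 kcal/mol, and four of five run from -4.5 kcal/mol to -2.6 kcal/mol; this step's correction lies over that range. A margin of 1.0 kcal/mol around the electronic barrier less 3.5 kcal/mol took in at least four in five of these steps: keep it for a further step. 85.0 kcal/mol less 3.5 kcal/mol leaves 81.5 kcal/mol; computed: 82.7 kcal/mol; the gap, 1.2 kcal/mol, lies outside the margin.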